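What is "the barrier" of the step from `[CH2:1]=[CH:4][CH2:3][O:5][CH-:6][c:2]1ccc(OC)cc1` to `C=CC[C@H]([O-])c1ccc(OC)cc1`, and how does its value depend on what is quoted?

C1-C6 forms and C3-O5 breaks in the same step. C4-C3 rises to a double bond and C1-C4 drops to a single bond. The drawn reactant has its negative charge on C6, which bears O5 and the aryl ring at C2. O5 holds the allyl chain through C3, and C1 is the terminal alkene carbon of that chain. The drawn product has the charge on O5, and C6 now holds C1.

Three questions stand open. How high is the saddle point above the reactant? Does that height move with the kind of energy quoted? Does it move with the level of theory or the medium?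

For the energies, what follows is electronic energy at ωB97M-V/def2-TZVP on geometries from B3LYP-D3(BJ)/def2-SVP in the gas phase wherever nothing else is named, with each barrier counted from the reactant at its lowest located minimum. The step has a barrier of 11.0 kcal/mol in electronic energy above the reactant at its lowest located minimum at ωB97M-V/def2-TZVP//B3LYP-D3(BJ)/def2-SVP in the gas phase.

The next term beyond the bare electronic energy is the zero-point energy. Zero-point energy is the vibrational energy that a molecule keeps even in its lowest vibrational state. With this term included, the step shows a barrier of 10.3 kcal/mol in electronic energy with zero-point energy above the reactant at its lowest located minimum at ωB97M-V/def2-TZVP//B3LYP-D3(BJ)/def2-SVP in the gas phase. Enthalpy comes next, and here the step shows a barrier of 10.0 kcal/mol in enthalpy above the reactant at its lowest located minimum at ωB97M-V/def2-TZVP//B3LYP-D3(BJ)/def2-SVP in the gas phase. Passing on to free energy with all modes treated as harmonic, the calculation arrives at a barrier of 11.0 kcal/mol in free energy (harmonic, 1 atm) above the reactant at its lowest located minimum at ωB97M-V/def2-TZVP//B3LYP-D3(BJ)/def2-SVP in the gas phase. Changing the standard state in that harmonic treatment brings a barrier of 11.0 kcal/mol in free energy (harmonic, 1 M) above the reactant at its lowest located minimum at ωB97M-V/def2-TZVP//B3LYP-D3(BJ)/def2-SVP in the gas phase. The treatment of the low modes is the next choice, and it gives a barrier of 10.8 kcal/mol in free energy (low modes after Grimme, 1 atm) above the reactant at its lowest located minimum at ωB97M-V/def2-TZVP//B3LYP-D3(BJ)/def2-SVP in the gas phase. With the standard state changed in that treatment as well, the step stands at a barrier of 10.8 kcal/mol in free energy (low modes after Grimme, 1 M) above the reactant at its lowest located minimum at ωB97M-V/def2-TZVP//B3LYP-D3(BJ)/def2-SVP in the gas phase.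

Now the level of theory, on unchanged geometries. On the geometries optimised at B3LYP-D3(BJ)/def2-SVP, the saddle point's and those of the minima on both sides, the barrier in electronic energy above the reactant at its lowest located minimum in the gas phase comes to 5.3 kcal/mol at B3LYP-D3(BJ)/def2-SVP, 6.2 kcal/mol at PBE0-D3(BJ)/def2-TZVP, 9.8 kcal/mol at ωB97X-D/6-311+G(d,p), 9.9 kcal/mol at ωB97X-D/def2-TZVP and 11.0 kcal/mol at ωB97M-V/def2-TZVP. For the first of the other levels, set against B3LYP-D3(BJ)/def2-SVP, PBE0-D3(BJ)/def2-TZVP//B3LYP-D3(BJ)/def2-SVP moves the barrier, counted from the reactant at its lowest located minimum, by 1.0 kcal/mol, which counts as about the same, both in electronic energy in the gas phase. For the next two, set against B3LYP-D3(BJ)/def2-SVP, ωB97X-D/6-311+G(d,p)//B3LYP-D3(BJ)/def2-SVP raises the barrier, counted from the reactant at its lowest located minimum, by 4.5 kcal/mol, both in electronic energy in the gas phase, and set against B3LYP-D3(BJ)/def2-SVP, ωB97X-D/def2-TZVP//B3LYP-D3(BJ)/def2-SVP raises the barrier, counted from the reactant at its lowest located minimum, by 4.7 kcal/mol, both in electronic energy in the gas phase.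

The medium remains, with two solvents, each in two continuum models. For the first solvent, going from the gas phase to a conductor-like polarizable continuum model of acetonitrile at B3LYP-D3(BJ)/def2-SVP, in electronic energy, moves the barrier, counted from the reactant at its lowest located minimum, by 0.1 kcal/mol, which counts as about the same, and going from the gas phase to the SMD (solvation model based on density) continuum model of acetonitrile at B3LYP-D3(BJ)/def2-SVP, in electronic energy, moves the barrier, counted from the reactant at its lowest located minimum, by 0.3 kcal/mol, which counts as about the same. For the second solvent, going from the gas phase to a conductor-like polarizable continuum model of toluene at B3LYP-D3(BJ)/def2-SVP, in electronic energy, moves the barrier, counted from the reactant at its lowest located minimum, by 0.0 kcal/mol, which counts as about the same, and going from the gas phase to the SMD (solvation model based on density) continuum model of toluene at B3LYP-D3(BJ)/def2-SVP, in electronic energy, moves the barrier, counted from the reactant at its lowest located minimum, by 0.5 kcal/mol, which counts as about the same.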